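Bonds to make and break in `C/[N:4]=[CH:8]/[CH:2]=[C:7](/c1cc(F)cc(F)c1)[O:6][C:1](C)=O>>C[N:4](/[CH:8]=[CH:2]\[C:7](c1cc(F)cc(F)c1)=[O:6])[C:1](C)=O`: N4-C1 forms and O6-C1 breaks. The step drawn here, read from left to right, is a 1,5-shift of an acyl group from oxygen to nitrogen.

Reactant first. It is an open chain, and counting O6, C7, C2, C8, N4 along it gives five atoms, with O6 and N4 at the ends. N4 is an imine nitrogen: it carries a methyl group and is double-bonded to C8. C8 bears one hydrogen and has a single bond to C2. C2 bears one hydrogen and is double-bonded to C7. C7 carries O6 and an aryl ring, a phenyl with two fluorines, both meta to C7. O6 is the enol oxygen, and it is joined to C1, the carbonyl carbon of the acetyl group. As drawn, the methyl group on N4 and C2 are trans across the N4-C8 double bond, and C8 and O6 are cis across the C2-C7 double bond.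

C1 is the atom that changes partner; its methyl group and carbonyl oxygen stay on it. Along the chain the bonding pattern swaps: N4-C8 drops to a single bond, C8-C2 rises to a double bond, C2-C7 drops to a single bond, and C7-O6 rises to a double bond.

New in the product: N4 is now an amide nitrogen bearing the methyl group, the acetyl group and C8; O6 is the oxygen of an aryl ketone at C7; and across the C8-C2 double bond, N4 and C7 are cis as drawn.

Geometries from B3LYP-D3(BJ)/def2-SVP; on them electronic energies in the gas phase, barriers from the reactant at its lowest located minimum. From B3LYP-D3(BJ)/def2-SVP to ωB97M-V/def2-TZVP this step's barrier goes from 7.5 kcal/mol to 10.7 kcal/mol: by +3.2 kcal/mol. That move has a median of +2.3 kcal/mol in its class (96 steps computed alike) and runs from +1.2 kcal/mol to +3.1 kcal/mol in eight of ten: this step lies over the upper end of that span. Add the class's median to a barrier at B3LYP-D3(BJ)/def2-SVP: in eight of ten or more of these steps the sum lay within 1.1 kcal/mol of the barrier at ωB97M-V/def2-TZVP; on a next step of the class allow for as much. On this step itself 7.5 kcal/mol with the median added gives 9.8 kcal/mol, 0.9 kcal/mol from the 10.7 kcal/mol at ωB97M-V/def2-TZVP: within that allowance; that allowance is the span's longer side: a step can lie beyond the nearer end of the span and within the allowance; without the median added the miss is 3.2 kcal/mol; this step is one of the 96 steps counted.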